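`C=C[C:8]#[N+:9][O-:7].CC[C:6](C)=[S:1]`

Five atoms make up the ring in which the bonds change: C8, N9 and O7 in one reactant, C6 and S1 in the other. The reaction as drawn is `C=C[C:8]#[N+:9][O-:7].CC[C:6](C)=[S:1]>>C=C[C:8]1=[N:9][O:7][C@:6](C)(CC)[S:1]1`. The step drawn here, read from left to right, is a 1,3-dipolar cycloaddition of a nitrile oxide to a thiocarbonyl group. The nitrile oxide `C=C[C:8]#[N+:9][O-:7]` carries a vinyl group on C8; C8 is triply bonded to N9, which bears a formal positive charge, and N9 is singly bonded to O7, which bears a formal negative charge. The thiocarbonyl compound `CC[C:6](C)=[S:1]` has a methyl and an ethyl group on C6, and C6 is doubly bonded to S1. In the product `C=C[C:8]1=[N:9][O:7][C@:6](C)(CC)[S:1]1` these five atoms are closed into one ring, running from C8 through N9, O7, C6 and S1 back to C8. Two bonds form, C8-S1 and O7-C6. S1-C6 drops to a single bond. C8-N9 is drawn triple on the left and double on the right. N9-O7 is drawn single on both sides, and N9 and O7 carry no formal charge in the product. C6 now holds four different groups, namely O7, S1, the methyl and the ethyl group, and the drawing fixes its configuration. The vinyl group stands on C8 on both sides of the arrow, with its double bond drawn unchanged.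

Two conventions apply to everything along the path. Unless something else is named, an energy here is an electronic energy at B3LYP-D3(BJ)/def2-SVP in the gas phase, and a barrier is counted from the complex of the two partners. By bond order is meant the Wiberg bond order in the IAO basis, by charge the IAO charge. The atoms to look at are C8 and S1, and O7 and C6: at 2% of the stretch of the path in which the bonds change the electronic energy at B3LYP-D3(BJ)/def2-SVP in the gas phase is 4.2 kcal/mol above the complex of the two partners, with C8-S1 at 2.86 Å (bond order 0.05), O7-C6 at 2.61 Å (0.06).

Where does the transition state lie? The transition state lies at 34% of the stretch of the path in which the bonds change. How high does it stand? The calculation gives a barrier in electronic energy above the complex of the two partners at B3LYP-D3(BJ)/def2-SVP in the gas phase that comes to 8.1 kcal/mol. Beside it stands a barrier in electronic energy above the complex of the two partners at ωB97M-V/def2-TZVP//B3LYP-D3(BJ)/def2-SVP in the gas phase that comes to 9.6 kcal/mol. How far have the forming bonds come at that point? The two forming bonds have made 24% of their change in bond order at the transition state, on average: by that measure (under 40% early, over 60% late) it is early; where it lies on the way, in per cent of the stretch, is another measure. The path has a single stage.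

The next place to read is again at C8-S1 and O7-C6: at 74% of the stretch of the path in which the bonds change the electronic energy at B3LYP-D3(BJ)/def2-SVP in the gas phase is 9.9 kcal/mol below the complex of the two partners, with C8-S1 at 2.05 Å (bond order 0.81), O7-C6 at 1.86 Å (0.63). The point at 74% of that stretch is not the path's end: its energy stands 23.3 kcal/mol above the minimum at the product end of the path. The step as a whole has a reaction energy in electronic energy between the minima at the two ends of the path at B3LYP-D3(BJ)/def2-SVP in the gas phase that comes to -33.2 kcal/mol. On the same geometries the more reliable ωB97M-V/def2-TZVP gives this step a reaction energy of -42.9 kcal/mol.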